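What the forecaster could see was the pair of drawn structures, the list of bonds that change, the level of theory and the medium. What it could not see was any energy, any length or any bond order from the calculation. The case is the addition written as `C/[CH:5]=[CH:6]/[CH:1]=[CH:3]/Cl.CNC(=O)[CH:4]=[CH2:7]>>CNC(=O)[C@@H:4]1[C@@H:5](C)[CH:6]=[CH:1][C@@H:3](Cl)[CH2:7]1`, and partner A is `C/[CH:5]=[CH:6]/[CH:1]=[CH:3]/Cl`, which bears C1, C3, C5 and C6, and partner B is `[CH2:7]=[CH:4]C(=O)NC`, which bears C4 and C7. In the drawing, partner A carries a methyl group on C5 and a chlorine atom on C3, with C6 and C1 lying between these two ends. Partner B carries its methylamide group on C4, and C7 is a plain methylene end. Two bonds form, C5-C4 and C3-C7, and the product is a six-membered carbon ring. Within that ring C6-C1 rises to a double bond, while C5-C6, C1-C3 and C4-C7 drop to single bonds. The arrangement under study is exo, with a ring of six reacting atoms at the saddle point.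

From these structures the forecaster reasoned that the amide group would activate the alkene only mildly. It thought the methyl group a weak donor, and it thought the chlorine a mixed influence. The two new bonds should therefore close at nearly equal but not identical rates, in the forecaster's view. The forecaster argued that C5-C4 joins two substituted carbons and should be the longer contact at the transition state. It reasoned that C3-C7 reaches an unsubstituted methylene carbon and should be the shorter contact. For the barrier, the forecaster expected a value in the middle of the usual range for cycloadditions of this kind, since it judged the alkene to be weakly activated and the four-carbon partner to be substituted at both ends. Both forming bonds were expected to remain long at the saddle point, and the four-carbon partner was expected to be only partly distorted. The forecaster concluded that the transition state would be central.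

The geometry comes first among the computed quantities. According to the calculation, the path runs in one stage. The optimised saddle point has C5-C4 measuring 2.42 Å at the transition state. The forecast of 2.40 Å for C5-C4 came out 0.02 Å too short, which counts as a hit. The other contact appears in the same structure as C3-C7 measuring 2.08 Å. For this second distance, the forecast of 2.15 Å for C3-C7 came out 0.07 Å too long, which counts as a hit. At the far end of the path the ring shows C5-C4 measuring 1.55 Å at the product end of the path and C3-C7 measuring 1.53 Å.

The height of the saddle point is the next question, and it needs a convention: what follows is electronic energy at B3LYP-D3(BJ)/def2-SVP in the gas phase wherever nothing else is named, with each barrier counted from the separated molecules. A decomposition of that height into the cost of deforming each molecule and the energy recovered between them is available. In it, the 19.4 kcal/mol of electronic energy to distort partner A, the 10.4 kcal/mol of electronic energy to distort partner B and the electronic interaction energy of -20.3 kcal/mol between them add up to the barrier of 9.5 kcal/mol in electronic energy above the separated molecules at B3LYP-D3(BJ)/def2-SVP in the gas phase. Single-point energies with other functionals on the same geometries give a 20.9 kcal/mol barrier in electronic energy above the separated molecules at B3LYP/6-31G(d)//B3LYP-D3(BJ)/def2-SVP in the gas phase. They give also a 16.1 kcal/mol barrier in electronic energy above the separated molecules at ωB97X-D/6-311+G(d,p)//B3LYP-D3(BJ)/def2-SVP in the gas phase. With the functional of the geometry itself, the saddle point stands as a 9.5 kcal/mol barrier in electronic energy above the separated molecules at B3LYP-D3(BJ)/def2-SVP in the gas phase. The blind forecast of 18.0 kcal/mol for the barrier in electronic energy above the separated molecules at B3LYP-D3(BJ)/def2-SVP in the gas phase came out 8.5 kcal/mol too high.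

There remains the place of the saddle point along the path, which is a matter of bond orders. On definitions, the charges are IAO charges and the bond orders are of Wiberg's kind, in the IAO basis. In these terms C5-C4 stands at 29% of its change in bond order at the transition state, and C3-C7 stands at 44% of its change in bond order. Across the pair, the two forming bonds have made 36% of their change in bond order on average. The bonds of the carbon skeleton that change their order include C6-C1 with a bond order of 1.39 and C4-C7 with a bond order of 1.45. As to where this puts the saddle point, the blind forecast that the transition state would be central does not hold: the saddle point is early.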